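We start with the groups on the board. In `CC/[CH:6]=[N+:2](/C)[O-:8]` C6 carries an ethyl group and a double bond to N2, and N2 bears a methyl group, the positive charge and O8 with its negative charge. In `CO/[CH:9]=[CH:3]/C#N` C9 carries a methoxy group, C3 carries a cyano group, and a double bond joins the two carbons. Written out, the whole step is `CC/[CH:6]=[N+:2](/C)[O-:8].CO/[CH:9]=[CH:3]/C#N>>CC[C@H:6]1[N:2](C)[O:8][C@@H:3](C#N)[C@@H:9]1OC`.

As drawn, from left to right, this step is a 1,3-dipolar cycloaddition of a nitrone to an alkene.

Two bonds form, C6-C9 and O8-C3, and a five-membered ring closes in the product. C6-N2 drops to a single bond, and C9-C3 drops to a single bond.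

Before we look at any energy, we take the forecaster's reasoning. The forecaster reasoned that the cyano group would lower the barrier against a plain alkene. It reasoned that the methoxy group would partly counteract that. It expected a further cost from the substituents on both alkene carbons. The forecaster reasoned that two pi bonds would become two sigma bonds, and that the step should run downhill. It expected the lost conjugation of the cyano group to temper that.

Now we fix our terms: what follows is electronic energy at ωB97M-V/def2-TZVP on geometries from B3LYP-D3(BJ)/def2-SVP in the gas phase, with each barrier counted from the separated molecules, wherever nothing else is named. The transition state on this path is exo, with C6, N2, O8, C3 and C9 in a ring of five atoms. How high is the climb? The calculation gives a barrier of 18.4 kcal/mol at ωB97M-V/def2-TZVP//B3LYP-D3(BJ)/def2-SVP in the gas phase, in electronic energy, above the separated molecules. The blind forecast of 14.0 kcal/mol for the barrier in electronic energy above the separated molecules at ωB97M-V/def2-TZVP//B3LYP-D3(BJ)/def2-SVP in the gas phase lies 4.4 kcal/mol under the calculated value.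

Next we ask where the count begins. The two partners can also sit together as a complex, and from there we find a barrier of 22.2 kcal/mol at ωB97M-V/def2-TZVP//B3LYP-D3(BJ)/def2-SVP in the gas phase, in electronic energy, above the complex of the two partners. Counted from the complex of the two partners the barrier in electronic energy at B3LYP-D3(BJ)/def2-SVP in the gas phase is 6.5 kcal/mol higher than counted from the separated molecules. The depth of the complex is no sharp number here: in a double-zeta basis close partners borrow each other's basis functions, and that lowers both the complex and the transition state by a few kcal/mol against the separated molecules.

Now we keep the structures and change the method. Level after level on the same structures (the saddle point and the minima on both sides, from B3LYP-D3(BJ)/def2-SVP), the barrier in electronic energy above the separated molecules in the gas phase reads 12.4 kcal/mol at B3LYP-D3(BJ)/def2-SVP, 20.6 kcal/mol at B3LYP/6-31G(d), 17.4 kcal/mol at M06-2X/6-311+G(d,p), 17.7 kcal/mol at ωB97X-D/6-311+G(d,p) and 18.4 kcal/mol at ωB97M-V/def2-TZVP. We can also set each method against the one that made the geometries. For the first comparison, in electronic energy in the gas phase, the change from B3LYP-D3(BJ)/def2-SVP to B3LYP/6-31G(d)//B3LYP-D3(BJ)/def2-SVP raises the barrier, counted from the separated molecules, by 8.2 kcal/mol. The second is of the same kind: in electronic energy in the gas phase, the change from B3LYP-D3(BJ)/def2-SVP to M06-2X/6-311+G(d,p)//B3LYP-D3(BJ)/def2-SVP raises the barrier, counted from the separated molecules, by 5.0 kcal/mol. And for the third, in electronic energy in the gas phase, the change from B3LYP-D3(BJ)/def2-SVP to ωB97X-D/6-311+G(d,p)//B3LYP-D3(BJ)/def2-SVP raises the barrier, counted from the separated molecules, by 5.3 kcal/mol.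

The last change on our board is the surrounding medium. Going from the gas phase to a conductor-like polarizable continuum model of acetonitrile at B3LYP-D3(BJ)/def2-SVP, in electronic energy, raises the barrier, counted from the separated molecules, by 2.7 kcal/mol, and going from the gas phase to the SMD (solvation model based on density) continuum model of acetonitrile at B3LYP-D3(BJ)/def2-SVP, in electronic energy, raises the barrier, counted from the separated molecules, by 2.1 kcal/mol. Going from the gas phase to a conductor-like polarizable continuum model of toluene at B3LYP-D3(BJ)/def2-SVP, in electronic energy, raises the barrier, counted from the separated molecules, by 1.6 kcal/mol, and going from the gas phase to the SMD (solvation model based on density) continuum model of toluene at B3LYP-D3(BJ)/def2-SVP, in electronic energy, raises the barrier, counted from the separated molecules, by 2.0 kcal/mol.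

Where does the step lead? The step has a -22.8 kcal/mol reaction energy at ωB97M-V/def2-TZVP//B3LYP-D3(BJ)/def2-SVP in the gas phase, in electronic energy, between the separate, relaxed molecules of the two sides. The path has a -18.8 kcal/mol reaction energy at ωB97M-V/def2-TZVP//B3LYP-D3(BJ)/def2-SVP in the gas phase, in electronic energy, between the minima at the two ends of the path. The path also has a -10.7 kcal/mol reaction energy at B3LYP-D3(BJ)/def2-SVP in the gas phase, in electronic energy, between the minima at the two ends of the path. The blind forecast of -30.0 kcal/mol for the reaction energy in electronic energy between the separate, relaxed molecules of the two sides at ωB97M-V/def2-TZVP//B3LYP-D3(BJ)/def2-SVP in the gas phase lies 7.2 kcal/mol under the calculated value.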